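I start with what is drawn. The alkene partner is `CC(C)C(=O)[CH:1]=[CH2:10]`. C1 and C10 share a double bond. C1 carries a ketone carbonyl, and behind that carbonyl sits an isopropyl group. C10 is a plain methylene end. The other partner is `C[C:4](=[O:7])[O:2][OH:8]`. Here C4 is a carbonyl carbon with a methyl group, doubly bonded to O7 and singly bonded to O2. O2 is linked to O8, and O8 holds H8.

Now the products: `CC(C)C(=O)[C@@H:1]1[CH2:10][O:8]1` and `C[C:4]([OH:7])=[O:2]`. O8 ends up bonded to both alkene carbons, so a three-membered ring is drawn there. I go through the bonds. C10-O8 forms. C1-O8 forms. O8-O2 breaks. O8-H8 breaks, and H8-O7 forms, so the hydrogen moves across to the other oxygen of the acid. C10-C1 drops to a single bond. Within the acid, O2-C4 rises to a double bond and C4-O7 drops to a single bond. The two oxygens on C4 swap roles.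

At the saddle point, the ketone carbonyl is s-cis to the reacting C1-C10 double bond. Its geometry, and the geometries of the minima on both sides, were optimised at B3LYP-D3(BJ)/def2-SVP. Every other level is a single point on those geometries.

Now I need energies, and a convention comes with them: energies are given in electronic energy at B3LYP-D3(BJ)/def2-SVP in the gas phase, unless something else is named, and a barrier is counted from the separated molecules.

How high is the barrier at the geometry's own level? The calculation finds a barrier in electronic energy above the separated molecules at B3LYP-D3(BJ)/def2-SVP in the gas phase that comes to 13.4 kcal/mol. Across the step, I note a reaction energy in electronic energy between the separate, relaxed molecules of the two sides at B3LYP-D3(BJ)/def2-SVP in the gas phase that comes to -46.1 kcal/mol.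

What do the other levels say of the same saddle point? I take them by name, one at a time.

The next level yields a barrier in electronic energy above the separated molecules at ωB97X-D/6-311+G(d,p)//B3LYP-D3(BJ)/def2-SVP in the gas phase that comes to 23.5 kcal/mol. Against the geometry's own level, in electronic energy in the gas phase, the change from B3LYP-D3(BJ)/def2-SVP to ωB97X-D/6-311+G(d,p)//B3LYP-D3(BJ)/def2-SVP raises the barrier, counted from the separated molecules, by 10.0 kcal/mol. The reaction energy appears as a reaction energy in electronic energy between the separate, relaxed molecules of the two sides at ωB97X-D/6-311+G(d,p)//B3LYP-D3(BJ)/def2-SVP in the gas phase that comes to -51.0 kcal/mol.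

I keep that functional and change the basis set. The single points return a barrier in electronic energy above the separated molecules at ωB97X-D/def2-TZVP//B3LYP-D3(BJ)/def2-SVP in the gas phase that comes to 26.0 kcal/mol. For the shift, in electronic energy in the gas phase, the change from B3LYP-D3(BJ)/def2-SVP to ωB97X-D/def2-TZVP//B3LYP-D3(BJ)/def2-SVP raises the barrier, counted from the separated molecules, by 12.6 kcal/mol. Beside it stands a reaction energy in electronic energy between the separate, relaxed molecules of the two sides at ωB97X-D/def2-TZVP//B3LYP-D3(BJ)/def2-SVP in the gas phase that comes to -49.6 kcal/mol.

One level remains. Here I get a barrier in electronic energy above the separated molecules at ωB97M-V/def2-TZVP//B3LYP-D3(BJ)/def2-SVP in the gas phase that comes to 26.4 kcal/mol. Its reaction energy is a reaction energy in electronic energy between the separate, relaxed molecules of the two sides at ωB97M-V/def2-TZVP//B3LYP-D3(BJ)/def2-SVP in the gas phase that comes to -48.4 kcal/mol. As for its shift, in electronic energy in the gas phase, the change from B3LYP-D3(BJ)/def2-SVP to ωB97M-V/def2-TZVP//B3LYP-D3(BJ)/def2-SVP raises the barrier, counted from the separated molecules, by 13.0 kcal/mol.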